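`C[C:11]1=[C:1](c2c(F)c(F)c(F)c(F)c2F)[CH2:4][CH:6]=[CH:8][CH2:9]1`

A pentafluorophenyl group on C1 and a methyl group on C11 stand next to the reacting carbons C4 and C9 in `C[C:11]1=[C:1](c2c(F)c(F)c(F)c(F)c2F)[CH2:4][CH:6]=[CH:8][CH2:9]1>>C[c:11]1[c:1](-c2c(F)c(F)c(F)c(F)c2F)[cH:4][cH:6][cH:8][cH:9]1.[H][H]`. The step drawn here, read from left to right, is a loss of dihydrogen from a cyclohexa-1,4-diene to an arene. The reactant is a six-membered carbon ring with two double bonds, C1-C11 and C8-C6. C4 and C9 are its two methylene carbons, and two ring atoms lie between them on either side. Each methylene carbon holds two hydrogens, and the ones that leave, H4 on C4 and H9 on C9, are the reacting atoms. The H4-C4 and C9-H9 bonds break, and the new H4-H9 bond forms, which makes dihydrogen the second product. C4 and C9 each keep one hydrogen and become ring carbons of the arene. The four ring bonds C4-C1, C4-C6, C11-C9 and C9-C8, single as drawn in the reactant, gain double-bond character. In the arene, all six ring bonds are drawn alike, C1-C11 and C8-C6 included. That arene is a benzene ring with the methyl group and the pentafluorophenyl group on the neighbouring carbons C11 and C1, and with one hydrogen on each of C4, C6, C8 and C9. Every structure stays as optimised in the gas phase; a solvent model changes the energy alone; barriers are heights above the reactant at its lowest located minimum; one level serves throughout, B3LYP-D3(BJ)/def2-SVP, and the energies are electronic. For this step a barrier of 46.1 kcal/mol in the gas phase stands beside one of 45.8 kcal/mol in a conductor-like polarizable continuum model of acetonitrile; that makes a shift of -0.3 kcal/mol. Looking at all 117 counted steps of this class, eight of ten shifts lie from -0.5 kcal/mol to -0.1 kcal/mol, around a median of -0.3 kcal/mol; this step is one of the counted; it lies within that span. As for a further step of this class, take 0.3 kcal/mol off its barrier in the gas phase to estimate the one in the conductor-like model of acetonitrile; the margin on that is 0.2 kcal/mol (so far does the span reach from its median); the margin is as wide as the shift scatters in the class and says nothing of a model's accuracy; with 0.2 kcal/mol of margin on 0.3 kcal/mol, eight cases of ten share the sign of the shift, while its size runs from -0.5 kcal/mol to -0.1 kcal/mol. For the step at hand, 46.1 kcal/mol less 0.3 kcal/mol gives 45.8 kcal/mol, the very value computed in the conductor-like model of acetonitrile, to the tenth; with nothing taken off the gap would be 0.3 kcal/mol.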